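Start with the drawing, the way you would read it before ordering anything.

`n1(ncc2c1ccc(c2)-c1cnc2c([c:7](n[nH]2)[Cl:3])c1N1CCC2(CC1)CCNC2=O)C.C1C[NH:2]CC1>>c1cc2n(C)ncc2cc1-c1cnc2[nH]n[c:7](c2c1N1CCC2(CC1)C(=O)NCC2)[NH+:2]1CCCC1.[Cl-:3]`

C7 sits in the five-membered ring of the fused bicycle of the substrate. It carries chlorine Cl3, and its two ring neighbours are a ring nitrogen and a ring-fusion carbon. Next to that fusion carbon, on the six-membered ring, stands a carbon bearing the nitrogen of a saturated six-membered ring. N2 is the ring nitrogen of the pyrrolidine and has one hydrogen on it. On the right of the arrow, N2 is bonded to C7, keeps its hydrogen and carries a positive charge, while Cl3 stands alone as chloride. So C7-N2 forms and C7-Cl3 breaks.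

The step is an attack by a neutral amine at a heteroaryl carbon that carries chlorine.

How high is the barrier of this step? And what happens to that figure when the kind of energy or the zero of the count changes?

For the numbers in this text, barriers count from the separated molecules, as gas-phase electronic energy, save where noted. The source of the energies and coordinates is OrbMol v2 (a neural network potential).

For this attack of N2 on C7, the calculation gives a barrier of 25.8 kcal/mol in electronic energy above the separate molecules. One initial conformer stands behind the barrier.

What about free energy, the figure a synthetic chemist tends to ask for? Each vibration is counted there somewhere between a plain spring and a free rotor, and the softer the vibration, the closer to the rotor. In free energy (low modes treated after Grimme, at 298 K and 1 atm), the barrier from the separate molecules stands 15.5 kcal/mol higher than in electronic energy. The saddle point then stands at a barrier of 41.3 kcal/mol in free energy above the isolated molecules.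

Now the zero of the count. There are two partners on the left of the arrow, and that gives two candidates. With the second one, the computation returns a barrier of 34.8 kcal/mol in electronic energy above the two partners' complex. Counting from the complex of the two partners instead of the isolated molecules adds 9.0 kcal/mol to the electronic barrier. In free energy, the same switch of zero gives a barrier of 36.4 kcal/mol in free energy above the complex of the two partners.

That leaves the product side. This step has a -15.0 kcal/mol reaction energy in electronic energy between the path's two minima, the products staying together as an ion pair (from the complex, not from the separated molecules). The potential imitates ωB97M-V in def2-TZVPD. A fit to DFT on similar steps lowered the energy of the saddle point by three tenths of a kcal/mol.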